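`COC(=O)[CH:4]=[N+:5]=[N-:8].CCN=[C:9]=[S:7]`

The question is what "the barrier" of this step means, when one saddle point can be quoted as several correct numbers.

The ring in which the bonds change has five atoms, C4, N5, N8, C9 and S7, and it belongs to the reaction `COC(=O)[CH:4]=[N+:5]=[N-:8].CCN=[C:9]=[S:7]>>CC/N=[C:9]1/[N:8]=[N:5][C@H:4](C(=O)OC)[S:7]1`. Two bonds form, C4-S7 and N8-C9. C4-N5 drops to a single bond, and S7-C9 drops to a single bond. The ester group stays on C4, and the ethyl-bearing nitrogen stays on C9 outside the ring.

The step drawn here, read from left to right, is a 1,3-dipolar cycloaddition of a diazo compound to an isothiocyanate. This way round at the carbon-sulfur double bond is one of several ways in which these two partners could add: at either double bond of the isothiocyanate group, and either way round at each; calculation alone does not settle which way such partners take in an experiment.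

How high is the saddle point, in which kind of energy, and counted from where? For the reference value, what follows is electronic energy at ωB97M-V/def2-TZVP on geometries from B3LYP-D3(BJ)/def2-SVP in the gas phase, with each barrier counted from the separated molecules, wherever nothing else is named. The calculation places the step at a 31.2 kcal/mol barrier at ωB97M-V/def2-TZVP//B3LYP-D3(BJ)/def2-SVP in the gas phase, in electronic energy, above the separated molecules.

Now the kinds of energy, one after the other. Zero-point energy comes in next, and the step then has a 31.8 kcal/mol barrier at ωB97M-V/def2-TZVP//B3LYP-D3(BJ)/def2-SVP in the gas phase, in electronic energy with zero-point energy, above the separated molecules. On the smaller level the comparison runs like this: at B3LYP-D3(BJ)/def2-SVP in the gas phase, electronic energy with zero-point energy in place of electronic energy moves the barrier, counted from the separated molecules, by 0.6 kcal/mol: the two values count as about the same.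

The enthalpy of activation is the difference in enthalpy between the transition state and the reactants. For this step it appears as a 31.3 kcal/mol barrier at ωB97M-V/def2-TZVP//B3LYP-D3(BJ)/def2-SVP in the gas phase, in enthalpy, above the separated molecules.

The next kind is free energy, and the step stands at a 44.8 kcal/mol barrier at ωB97M-V/def2-TZVP//B3LYP-D3(BJ)/def2-SVP in the gas phase, in free energy (harmonic, 1 atm), above the separated molecules. At B3LYP-D3(BJ)/def2-SVP in the gas phase, free energy (harmonic, 1 atm) in place of electronic energy raises the barrier, counted from the separated molecules, by 13.6 kcal/mol. With the low modes treated after Grimme, the computed value is a 45.5 kcal/mol barrier at ωB97M-V/def2-TZVP//B3LYP-D3(BJ)/def2-SVP in the gas phase, in free energy (low modes after Grimme, 1 atm), above the separated molecules. The other standard state gives a 43.0 kcal/mol barrier at ωB97M-V/def2-TZVP//B3LYP-D3(BJ)/def2-SVP in the gas phase, in free energy (harmonic, 1 M), above the separated molecules. Both changes in one treatment give a 43.6 kcal/mol barrier at ωB97M-V/def2-TZVP//B3LYP-D3(BJ)/def2-SVP in the gas phase, in free energy (low modes after Grimme, 1 M), above the separated molecules.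

Which zero is the count taken from? So far it has been the separated molecules. Counted from the complex of the two partners the barrier in electronic energy at B3LYP-D3(BJ)/def2-SVP in the gas phase is 8.1 kcal/mol higher than counted from the separated molecules. Keep basis-set superposition in mind: with a double-zeta basis, partners that sit close use each other's basis functions, so the complex and the saddle point both come out a few kcal/mol too low relative to the separated molecules. The second zero is the minimum at the reactant end of the path, where the two partners lie together as a complex. From that complex the climb comes out as a 36.3 kcal/mol barrier at ωB97M-V/def2-TZVP//B3LYP-D3(BJ)/def2-SVP in the gas phase, in electronic energy, above the complex of the two partners. Free energy with the Grimme treatment of low modes gives a 37.4 kcal/mol barrier at ωB97M-V/def2-TZVP//B3LYP-D3(BJ)/def2-SVP in the gas phase, in free energy (low modes after Grimme, 1 atm), above the complex of the two partners.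

Where does the step lead? The step has a reaction energy of -2.0 kcal/mol at ωB97M-V/def2-TZVP//B3LYP-D3(BJ)/def2-SVP in the gas phase, in electronic energy, between the minima at the two ends of the path. The calculation also shows a reaction energy of 7.0 kcal/mol at B3LYP-D3(BJ)/def2-SVP in the gas phase, in electronic energy, between the minima at the two ends of the path.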